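What barrier does the step below have at each of six levels of theory, and how far does each value differ from the one at the level of the geometries?

The ring in which the bonds change, in `COC(=O)[C:5](C(C)=O)=[N+:2]=[N-:3].C/[CH:7]=[CH:4]\[N+](=O)[O-]>>COC(=O)[C@@:5]1(C(C)=O)[N:2]=[N:3][C@H:4]([N+](=O)[O-])[C@@H:7]1C`, is a ring of five reacting atoms at the saddle point: C5, N2, N3, C4 and C7. C5 is the diazo carbon and bears the ester group and the acetyl group, and N2 and N3 form the chain attached to it. C7 bears the methyl group, C4 bears the nitro group, and these two carbons share the double bond of the alkene. Two bonds form, C5-C7 and N3-C4. C5-N2 and C7-C4 each drop to a single bond.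

The step drawn here, read from left to right, is a 1,3-dipolar cycloaddition of a diazo compound to an alkene.

The saddle point and the minima on both sides were optimised at B3LYP-D3(BJ)/def2-SVP, and every other level here is a single point on those geometries. How high is the barrier, what reaction energy belongs to the step, and what happens to each value when the level changes?

What follows is electronic energy at B3LYP-D3(BJ)/def2-SVP in the gas phase, with each barrier counted from the separated molecules, wherever nothing else is named. The calculation finds a barrier that comes to 17.5 kcal/mol in electronic energy above the separated molecules at B3LYP-D3(BJ)/def2-SVP in the gas phase. The whole step comes with a -17.4 kcal/mol reaction energy in electronic energy between the separate, relaxed molecules of the two sides at B3LYP-D3(BJ)/def2-SVP in the gas phase.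

What happens when the functional stays and the basis set changes? This change brings a barrier that comes to 22.4 kcal/mol in electronic energy above the separated molecules at B3LYP-D3(BJ)/def2-TZVP//B3LYP-D3(BJ)/def2-SVP in the gas phase. For the whole step, the calculation now has a -10.0 kcal/mol reaction energy in electronic energy between the separate, relaxed molecules of the two sides at B3LYP-D3(BJ)/def2-TZVP//B3LYP-D3(BJ)/def2-SVP in the gas phase. In electronic energy in the gas phase, the change from B3LYP-D3(BJ)/def2-SVP to B3LYP-D3(BJ)/def2-TZVP//B3LYP-D3(BJ)/def2-SVP raises the barrier, counted from the separated molecules, by 4.9 kcal/mol.

A second functional comes next, and the basis set is again that of the geometries. Its result is a barrier that comes to 16.8 kcal/mol in electronic energy above the separated molecules at PBE0-D3(BJ)/def2-SVP//B3LYP-D3(BJ)/def2-SVP in the gas phase. The two sides of the step are separated by a -24.8 kcal/mol reaction energy in electronic energy between the separate, relaxed molecules of the two sides at PBE0-D3(BJ)/def2-SVP//B3LYP-D3(BJ)/def2-SVP in the gas phase. In electronic energy in the gas phase, the change from B3LYP-D3(BJ)/def2-SVP to PBE0-D3(BJ)/def2-SVP//B3LYP-D3(BJ)/def2-SVP moves the barrier, counted from the separated molecules, by 0.7 kcal/mol: the two values count as about the same.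

What does this second functional give with the basis set met at the second level? The answer is a barrier that comes to 20.7 kcal/mol in electronic energy above the separated molecules at PBE0-D3(BJ)/def2-TZVP//B3LYP-D3(BJ)/def2-SVP in the gas phase. Beside it stands a -19.3 kcal/mol reaction energy in electronic energy between the separate, relaxed molecules of the two sides at PBE0-D3(BJ)/def2-TZVP//B3LYP-D3(BJ)/def2-SVP in the gas phase. In electronic energy in the gas phase, the change from B3LYP-D3(BJ)/def2-SVP to PBE0-D3(BJ)/def2-TZVP//B3LYP-D3(BJ)/def2-SVP raises the barrier, counted from the separated molecules, by 3.2 kcal/mol.

At the next level, functional and basis set both differ from those of the geometries. The saddle point here lies at a barrier that comes to 19.9 kcal/mol in electronic energy above the separated molecules at M06-2X/6-31G(d)//B3LYP-D3(BJ)/def2-SVP in the gas phase. The step as a whole comes to a -24.8 kcal/mol reaction energy in electronic energy between the separate, relaxed molecules of the two sides at M06-2X/6-31G(d)//B3LYP-D3(BJ)/def2-SVP in the gas phase. In electronic energy in the gas phase, the change from B3LYP-D3(BJ)/def2-SVP to M06-2X/6-31G(d)//B3LYP-D3(BJ)/def2-SVP raises the barrier, counted from the separated molecules, by 2.4 kcal/mol.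

The sixth level pairs a fourth functional with the basis set already met twice. There the calculation arrives at a barrier that comes to 23.0 kcal/mol in electronic energy above the separated molecules at ωB97M-V/def2-TZVP//B3LYP-D3(BJ)/def2-SVP in the gas phase. The two sides of the step now stand at a -22.4 kcal/mol reaction energy in electronic energy between the separate, relaxed molecules of the two sides at ωB97M-V/def2-TZVP//B3LYP-D3(BJ)/def2-SVP in the gas phase. In electronic energy in the gas phase, the change from B3LYP-D3(BJ)/def2-SVP to ωB97M-V/def2-TZVP//B3LYP-D3(BJ)/def2-SVP raises the barrier, counted from the separated molecules, by 5.5 kcal/mol.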